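`Cl[C:9]([CH:5]=[CH2:4])=[CH2:8].C/[CH:6]=[CH:2]/C#N`

Notes to self on the chloro diene plus the cyano alkene. The ring in which the bonds change has six reacting atoms: C4, C5, C9 and C8 from the diene `Cl[C:9]([CH:5]=[CH2:4])=[CH2:8]`, C2 and C6 from the alkene `C/[CH:6]=[CH:2]/C#N`. The chlorine stands on C9, the cyano group on C2, the methyl group on C6.

The fork has two switches. One is which end of the diene meets which alkene carbon. On the para paths C4-C2 and C8-C6 are the new bonds, and the ring comes out as `C[C@H:6]1[CH2:8][C:9](Cl)=[CH:5][CH2:4][C@@H:2]1C#N`. On the meta paths C4-C6 and C8-C2 are the new bonds, giving `C[C@H:6]1[CH2:4][CH:5]=[C:9](Cl)[CH2:8][C@@H:2]1C#N` by the endo route and `C[C@@H:6]1[CH2:4][CH:5]=[C:9](Cl)[CH2:8][C@H:2]1C#N` by the exo route. These drawings are mirror images, and each route gives both enantiomers. The other switch is the endo or exo shape of the six-atom ring at the transition state. That makes four paths. In each of them C5-C9 rises to a double bond, while C4-C5 and C9-C8 each drop to a single bond, as does the alkene bond between C2 and C6.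

Questions to keep open: how long are the two new bonds at each saddle point, how evenly do the changes run, how high is each barrier?

Exo para: the optimised structure has C4-C2 at 2.42 Å and C8-C6 at 2.12 Å at the transition state of the exo para path. A note on definitions before going on: bond orders are Wiberg bond orders in the IAO basis, at B3LYP-D3(BJ)/def2-SVP. For this path on average the two forming bonds stand at 37% of their change in bond order at the transition state of the exo para path, and the same saddle point has a synchronicity of 0.80 at the transition state of the exo para path.

Endo meta: here C4-C6 at the transition state of the endo meta path, 2.19 Å, is shorter than C8-C2, 2.33 Å. This saddle point comes with a synchronicity of 0.90 at the transition state of the endo meta path.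

Endo para: the geometry shows C4-C2 at 2.39 Å and C8-C6 at 2.14 Å at the transition state of the endo para path, along with a synchronicity of 0.82 at the transition state of the endo para path.

Exo meta: in this one C4-C6 at the transition state of the exo meta path, 2.14 Å, is shorter than C8-C2, 2.37 Å, and there is a synchronicity of 0.86 at the transition state of the exo meta path.

Where do the saddle points sit along the way? In the calculation the transition state is early in all four paths.

Now energies. Convention for everything below: the level is ωB97M-V/def2-TZVP//B3LYP-D3(BJ)/def2-SVP in the gas phase and the energies are given in electronic energy, unless something else is named; a barrier is counted from the separated molecules. The exo para path has a 20.2 kcal/mol barrier in electronic energy above the separated molecules at ωB97M-V/def2-TZVP//B3LYP-D3(BJ)/def2-SVP in the gas phase on the exo para path. For the endo pair, the barrier in electronic energy above the separated molecules at ωB97M-V/def2-TZVP//B3LYP-D3(BJ)/def2-SVP in the gas phase on the endo para path, 22.0 kcal/mol, is lower than that on the endo meta path, 23.1 kcal/mol. What does the endo or exo switch do within the para pair? Computed, going from the endo para path to the exo para path lowers the barrier in electronic energy above the separated molecules at ωB97M-V/def2-TZVP//B3LYP-D3(BJ)/def2-SVP in the gas phase by 1.8 kcal/mol, from 22.0 kcal/mol to 20.2 kcal/mol. Within the meta pair, the barrier in electronic energy above the separated molecules at ωB97M-V/def2-TZVP//B3LYP-D3(BJ)/def2-SVP in the gas phase on the exo meta path, 21.0 kcal/mol, is lower than that on the endo meta path, 23.1 kcal/mol. Over the four paths there is a range of 2.9 kcal/mol between the lowest and the highest value of the barrier in electronic energy above the separated molecules at ωB97M-V/def2-TZVP//B3LYP-D3(BJ)/def2-SVP in the gas phase in the series.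

Do the products tell the paths apart? For the reaction energies, in rising order of the reaction energy in electronic energy between the separate, relaxed molecules of the two sides at ωB97M-V/def2-TZVP//B3LYP-D3(BJ)/def2-SVP in the gas phase: the endo para path, -46.8 kcal/mol, and the exo para path, -46.8 kcal/mol, and the endo meta path, -46.4 kcal/mol, and the exo meta path, -46.4 kcal/mol, about the same.

That leaves the two exo paths side by side: the barrier in electronic energy above the separated molecules at ωB97M-V/def2-TZVP//B3LYP-D3(BJ)/def2-SVP in the gas phase of the exo para path and that of the exo meta path lie 0.8 kcal/mol apart, which counts as about the same. Verdict to remember: the exo para path and the exo meta path lie too close to name a winner.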